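As drawn, the azide `[N-:9]=[N+:5]=[N:8]c1ccc(C(F)(F)F)cc1` has three nitrogens in a row. N8 carries the aryl ring, whose trifluoromethyl group stands para to that nitrogen; N5 is the central atom with the formal positive charge; and N9 is the free terminal atom with the formal negative charge. The alkyne `C[C:6]#[C:3]Br` has a different group on each end of its triple bond: C3 holds the bromine and C6 the methyl group, and neither end carries a hydrogen. Each alkyne carbon must bond to one end of the azide, and this can happen in two ways, each with two new bonds. On the path named bromo-bearing carbon at substituted nitrogen, `FC(F)(F)c1ccc([N:8]=[N+:5]=[N-:9])cc1.C[C:6]#[C:3]Br>>C[c:6]1[n:9][n:5][n:8](-c2ccc(C(F)(F)F)cc2)[c:3]1Br`, N8-C3 and N9-C6 form. The product is `Cc1nnn(-c2ccc(C(F)(F)F)cc2)c1Br`, with the bromine on the ring carbon next to the aryl-bearing nitrogen. On the path named bromo-bearing carbon at terminal nitrogen, `FC(F)(F)c1ccc([N:8]=[N+:5]=[N-:9])cc1.C[C:6]#[C:3]Br>>C[c:6]1[n:8](-c2ccc(C(F)(F)F)cc2)[n:5][n:9][c:3]1Br`, the pairing is crossed: N8-C6 and N9-C3 form. The product is `Cc1c(Br)nnn1-c1ccc(C(F)(F)F)cc1`, with the methyl group next to the aryl-bearing nitrogen. Both products are five-membered rings of three nitrogens and two carbons, and in both the bromine and the methyl group stand on adjacent ring carbons.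

From the structures one would expect the outcome to hang on how the polar ends of the two partners match. The forecaster mistook N9 for the nucleophilic end of the azide and N8 for the electrophilic end, though in an azide the substituted nitrogen is the nucleophilic end and the terminal nitrogen the electrophilic one. It reasoned that the trifluoromethyl group on the ring would drain density from N8. The forecaster argued that the lone pairs of the bromine would push density onto C6. It thought that the inductive pull of the bromine would leave C3 comparatively electron poor. The methyl group on C6 was thought to donate weakly into that carbon. The forecaster concluded that C6 would be the nucleophilic carbon and C3 the electrophilic one. From its mistaken view of the azide, the forecaster judged that N9 with C3 and N8 with C6 would be the matched pairing. The forecaster expected that the bromo-bearing carbon at terminal nitrogen path would have the lower barrier.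

Barriers are counted from the separated molecules; unless something else is named they are given in electronic energy, in the gas phase, at ωB97M-V/def2-TZVP//B3LYP-D3(BJ)/def2-SVP. The blind forecast that the bromo-bearing carbon at terminal nitrogen path would have the lower barrier does not hold: the barrier in electronic energy above the separated molecules at ωB97M-V/def2-TZVP//B3LYP-D3(BJ)/def2-SVP in the gas phase on the bromo-bearing carbon at substituted nitrogen path, 21.4 kcal/mol, and that on the bromo-bearing carbon at terminal nitrogen path, 21.6 kcal/mol, are about the same.

The saddle points come next. Two quantities describe each of them here: the distance across each forming bond and the share of its change in bond order that has been reached. For the second of these, by bond order is meant the Wiberg bond order in the IAO basis, at B3LYP-D3(BJ)/def2-SVP. N9-C6 at the transition state of the bromo-bearing carbon at substituted nitrogen path, 2.15 Å, is shorter than N8-C3, 2.27 Å. In bond order, N8-C3 stands at 20% of its change in bond order at the transition state of the bromo-bearing carbon at substituted nitrogen path, and N9-C6 stands at 23% of its change in bond order. Read together in the calculation, at the transition state of the bromo-bearing carbon at substituted nitrogen path, N9-C6 and N8-C3 are about equally far along.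

The same two questions apply to the crossed pairing. N8-C6 at the transition state of the bromo-bearing carbon at terminal nitrogen path, 2.30 Å, is longer than N9-C3, 2.13 Å. Its bond orders give a parallel account: N8-C6 stands at 19% of its change in bond order at the transition state of the bromo-bearing carbon at terminal nitrogen path, and N9-C3 stands at 23% of its change in bond order. Here too, N9-C3 and N8-C6 are about equally far along at the transition state of the bromo-bearing carbon at terminal nitrogen path. As to the position of the saddle point along the reaction, the transition state is early in both paths.

Set side by side, the barrier in electronic energy above the separated molecules at ωB97M-V/def2-TZVP//B3LYP-D3(BJ)/def2-SVP in the gas phase of the bromo-bearing carbon at terminal nitrogen path and that of the bromo-bearing carbon at substituted nitrogen path lie 0.2 kcal/mol apart, which counts as about the same. On these numbers, the bromo-bearing carbon at substituted nitrogen path and the bromo-bearing carbon at terminal nitrogen path lie too close to name a winner.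

Turning from the saddle points to the two products, the reaction energy in electronic energy between the separate, relaxed molecules of the two sides at ωB97M-V/def2-TZVP//B3LYP-D3(BJ)/def2-SVP in the gas phase on the bromo-bearing carbon at terminal nitrogen path, -73.3 kcal/mol, is lower than that on the bromo-bearing carbon at substituted nitrogen path, -71.5 kcal/mol. Beside the barriers named so far stands a second pair: the barrier in electronic energy above the separated molecules at B3LYP-D3(BJ)/def2-SVP in the gas phase on the bromo-bearing carbon at substituted nitrogen path, 15.4 kcal/mol, and that on the bromo-bearing carbon at terminal nitrogen path, 16.2 kcal/mol, are about the same.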